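In the step `C[C@@H]1[C@H](c2c(F)c(F)c(F)c(F)c2F)OC(=O)[C:6]1=[CH2:4].C1CC[CH:2]CC1>>C[C@@H]1[C@H](c2c(F)c(F)c(F)c(F)c2F)OC(=O)[C:6]1[CH2:4][CH:2]1CCCCC1`, how close must C2 and C4 come at the transition state? What happens here is an attack of a carbon radical on the methylene end of an alkene that bears a carbonyl group. The substrate carries a five-membered ring that holds an ester group, and the carbonyl carbon of that group sits on C6. The other two ring carbons bear a methyl group and a pentafluorophenyl group, and the methyl-bearing carbon is bonded to C6. C4 is a methylene carbon doubly bonded to C6. The cyclohexyl radical has its unpaired electron on C2, a member of a six-membered ring. As drawn, C4-C2 forms and no bond breaks. C4-C6 becomes single. In the product, C6 is the radical carbon, joined to the carbonyl carbon, and C4 is a methylene group linking C6 to the cyclohexyl ring. How long is the forming bond at the saddle point, and how far has the alkene bond stretched there? The computed structure has C4-C2 of length 2.36 Å at the saddle, beside a C4-C6 distance of 1.35 Å in the transition structure. The reactant has C4-C6 measuring 1.32 Å at the reactant end of the path. The product has C4-C6 at 1.48 Å at the path's end, beside a C4-C2 distance of 1.56 Å at the path's end. What does this transition state cost, and where does the step finish in energy? Behind coordinates and energies stands a neural network potential, OrbMol v2. For what comes next, values are gas-phase electronic energy, measured from the complex of both partners. The computation returns a barrier that comes to 2.6 kcal/mol. The step closes with a -27.8 kcal/mol reaction energy between the two end minima. A single arrangement and conformer of the partners was followed, and a lower one is not ruled out. The potential aims to copy ωB97M-V/def2-TZVPD.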